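What sits around the reacting atoms? The reaction of the trimethylsilyl member is drawn as `C[Si](C)(C)c1ccc[c:6]([N:1]=[N+:8]=[N-:9])[n:4]1>>C[Si](C)(C)c1ccc[c:6]2[n:1][n:8][n:9][n:4]12`. The six-membered ring is a pyridine with N4 as its ring nitrogen. C6 is bonded to N4 and carries the azide chain N1, N8, N9. The trimethylsilyl group stands on the other ring carbon bonded to N4.

What is changed? The partner is `[N-:9]=[N+:8]=[N:1][c:6]1cccc(-c2ccoc2)[n:4]1`, with a 3-furyl group in that same place. The change sits next to N4, an atom that gains a bond, and it touches neither C6 nor the azide chain.

Which bond is made? The end nitrogen N9 bonds to N4, and N4-N9 is the new bond. The product `C[Si](C)(C)c1cccc2nnnn12` carries a five-membered ring of four nitrogens and one carbon, fused to the six-membered ring. The 3-furyl member closes in the same way to `c1cc(-c2ccoc2)n2nnnc2c1`.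

What should the group do to this closure? The forecaster reasoned that N4 would act as the nucleophile, and that density pushed into the pyridine ring would lower the barrier. The forecaster expected the 3-furyl group to feed density into the ring and make N4 a somewhat better donor. It thought the trimethylsilyl group would offer N4 small help at best. Three methyls on silicon should press toward the incoming nitrogen chain and penalise the closure. A flat furyl ring should twist and show only an edge to the azide end. The forecaster concluded that both effects would point the same way: the 3-furyl member would have the lower barrier, by a clear gap.

The level is ωB97M-V/def2-TZVP//B3LYP-D3(BJ)/def2-SVP in the gas phase, the energies are given in electronic energy and a barrier is counted from the reactant at its lowest located minimum, unless something else is named. On the order of the two members, the blind forecast that the 3-furyl member would have the lower barrier does not hold: the barrier in electronic energy above the reactant at its lowest located minimum at ωB97M-V/def2-TZVP//B3LYP-D3(BJ)/def2-SVP in the gas phase for the trimethylsilyl member, 18.2 kcal/mol, is lower than that for the 3-furyl member, 19.5 kcal/mol. The blind forecast of 1.5 kcal/mol for the gap by which the 3-furyl member would lie below the other, both barriers taken in electronic energy above the reactant at its lowest located minimum at ωB97M-V/def2-TZVP//B3LYP-D3(BJ)/def2-SVP in the gas phase, came out 2.8 kcal/mol too large.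

How wide is the gap between them? Put as one figure, the barrier in electronic energy above the reactant at its lowest located minimum at ωB97M-V/def2-TZVP//B3LYP-D3(BJ)/def2-SVP in the gas phase of the trimethylsilyl member lies 1.3 kcal/mol below that of the 3-furyl member.

What does each transition state look like? The bond orders are of Wiberg's kind, in the IAO basis and the charges are IAO charges, at B3LYP-D3(BJ)/def2-SVP. The bond to ask about is N4-N9, with N4 next to the group that was changed and N9 at the end of the azide chain. The two members are about the same in the share of its change in bond order that N4-N9 has made, the charge on N4 and the charge on N9, all at the transition state. As for the position along the path, the transition state is early in both members.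

Where does the step end? Each product holds the new ring, and for that end point the reaction energy in electronic energy between the reactant and the product, each at its lowest located minimum at ωB97M-V/def2-TZVP//B3LYP-D3(BJ)/def2-SVP in the gas phase for the trimethylsilyl member, -9.9 kcal/mol, is lower than that for the 3-furyl member, -4.7 kcal/mol.

What do the barriers look like at the level of the geometries? The barrier in electronic energy above the reactant at its lowest located minimum at B3LYP-D3(BJ)/def2-SVP in the gas phase for the trimethylsilyl member, 18.0 kcal/mol, is lower than that for the 3-furyl member, 19.6 kcal/mol.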